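Student: What actually moves when this epoxide opens by its carbon-carbon bond, and how does the hydrogen get across?

Tutor: Let us begin with the reactant itself, `C[C@H:8]1[O:2][C@H:9]1CO`, with every bond still as drawn. It holds a ring of three atoms, C8, O2 and C9. C8 carries a methyl group and the hydrogen H8. C9 carries a hydroxymethyl group and a hydrogen of its own. O2 bridges the two carbons.

Now look at the product, `C[C-:8]=[O+:2][CH2:9]CO`. The ring is gone. O2 still holds both carbons, yet the two carbons are no longer joined to each other. H8 has changed its place and now stands on C9, which has become a methylene carbon. C8 keeps its methyl group, bears a formal negative charge, and is drawn with a double bond to O2, which bears the formal positive charge.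

From the two drawings the list of changes can be read. C8-C9 breaks. C8-H8 breaks. C9-H8 forms. The atoms that take part, C8, H8 and C9, make a ring of three atoms at the transition state, with the hydrogen passing from one carbon to its neighbour.

That leaves several things open. Does all this happen in a single passage over one summit? Where on the way does the summit lie? How far has H8 left C8, and how far has it reached C9, when the summit comes? And how high is the climb?

Two conventions are needed to follow the path. On energies, what follows is electronic energy at B3LYP-D3(BJ)/def2-SVP in the gas phase wherever nothing else is named, with each barrier counted from the minimum at the reactant end of the path. On bonding, by bond order is meant the Wiberg bond order in the IAO basis.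

Start on the reactant side of the summit and watch H8 between its two carbons, along with the ring bond: the calculation gives that at 26% of the stretch of the path in which the bonds change the electronic energy at B3LYP-D3(BJ)/def2-SVP in the gas phase is 70.7 kcal/mol above the minimum at the reactant end of the path, with C9-H8 at 1.52 Å (bond order 0.17), C8-H8 at 1.17 Å (0.73), C8-C9 at 1.82 Å (0.72).

Next comes the question of the summit itself. According to the calculation, the transition state comes at 43% of the stretch of the path in which the bonds change, and judged by how far the bond changes have come, the transition state is central. As for the hydrogen there, C8-H8 and C9-H8 are about equally far along at the transition state. On the number of passages, the path runs in one stage.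

How high is that summit? The calculation gives a 79.0 kcal/mol barrier in electronic energy above the minimum at the reactant end of the path at B3LYP-D3(BJ)/def2-SVP in the gas phase. With the energy taken again on the same geometry it gives a 78.2 kcal/mol barrier in electronic energy above the minimum at the reactant end of the path at ωB97M-V/def2-TZVP//B3LYP-D3(BJ)/def2-SVP in the gas phase.

Finally go to the product end of the stretch and look once again at where H8 stands and at the distance between the two former ring carbons: the calculation gives that at 98% of the stretch of the path in which the bonds change the electronic energy at B3LYP-D3(BJ)/def2-SVP in the gas phase is 69.6 kcal/mol above the minimum at the reactant end of the path, with C9-H8 at 1.11 Å (bond order 0.90), C8-H8 at 2.07 Å (0.03), C8-C9 at 2.14 Å (0.12).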